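Question: how far along its path does the saddle point of this step lie, and where does that place the step among the steps of its class?

At the reactant end of the path, before any bond has started to change, the step stands as drawn: `FC(F)(F)[C:5]#[N+:2][O-:3].c1coc([C:1]#[N:4])n1>>FC(F)(F)[c:5]1[n:2][o:3][c:1](-c2ncco2)[n:4]1`. One partner is the nitrile oxide `[O-][N+]#CC(F)(F)F`, the other is the nitrile `N#Cc1ncco1`, and the product is `FC(F)(F)c1noc(-c2ncco2)n1`. The step drawn here, read from left to right, is a 1,3-dipolar cycloaddition of a nitrile oxide to a nitrile.

In the nitrile oxide, the atoms C5, N2 and O3 form an unbranched chain. C5 is joined to N2 by a triple bond, N2 carries a formal positive charge and O3 a formal negative charge. C5 bears the trifluoromethyl group, whose carbon holds three fluorine atoms. In the nitrile, C1 is joined to N4 by a triple bond, and N4 is the end of the cyano group, with no further atom on it. C1 bears the oxazole ring, attached through the ring carbon that stands between the ring oxygen and the ring nitrogen. That ring has five atoms, three of them carbon, and it is drawn unchanged in the product. No hydrogen sits on any of the reacting atoms.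

Two bonds form between the partners: C5-N4 and O3-C1. No bond breaks as drawn. C5-N2 drops to a double bond, and N4-C1 drops to a double bond. N2 and O3 stay joined to each other, and the product drawing carries no formal charge on them. The new ring of the product is an oxadiazole with five atoms, running C5, N2, O3, C1, N4 and back to C5. In it, C5 still bears the trifluoromethyl group and C1 still bears the oxazole ring, with N4 standing between these two ring carbons. O3 is now bonded to N2 and C1, and N4 to C1 and C5. At the saddle point, the reacting atoms form a ring of five atoms. The question of position on the path concerns the two new bonds, C5-N4 and O3-C1.

Energies are electronic, at B3LYP-D3(BJ)/def2-SVP in the gas phase, counted from the complex of the two partners; how far a bond has come means the share made of its change in Wiberg bond order between the path's two ends. The barrier comes to 16.5 kcal/mol, the reaction energy to -53.4 kcal/mol. The saddle point in numbers: C5-N4 1.95 Å (bond order 0.36) and O3-C1 2.45 Å (bond order 0.16). On the mean the two forming bonds have come 21% of their way at the saddle point; the 59 steps of its class computed alike show a median of 21%, eight of ten between 19% and 23%: this step lies inside that span. Of these steps the half with a reaction energy of -52.5 kcal/mol or under has its saddle points at a median of 20%, the other half at 22%: in this class the bonds have come less far at the saddle points of the more downhill steps; this step is of the more downhill half. Over 154 classes computed alike the classes' saddle points lie at a median of 26% in the most downhill third of the classes, by their median reaction energies (-108.0 kcal/mol to -35.0 kcal/mol), of 39% in the middle third and of 51% in the third at the uphill end (-10.0 kcal/mol to +38.3 kcal/mol); this step's class, at -52.5 kcal/mol, stands in the first third; for related steps textbooks know this direction, the more downhill the earlier the saddle point, as the Hammond postulate. A next step of this step's class has 2 points to allow for around the class's median: eight of ten or more of its steps keep within that; less far the more downhill that next step is.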